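`C/[N+:2]([CH2-:6])=[CH:8]\c1ccc(F)cc1.C[C:1]#[CH:7]`

Draw the two partners first. On one side stands the azomethine ylide `[CH2-:6]/[N+:2](C)=[CH:8]/c1ccc(F)cc1`: N2 carries a methyl group, C6 is a bare methylene end, and C8 carries the fluorophenyl ring. On the other side stands a terminal alkyne, and the one change is the group on C1: the methyl member uses `C#CC` and the chloro member uses `C#CCl`. As drawn, the methyl member runs `C/[N+:2]([CH2-:6])=[CH:8]\c1ccc(F)cc1.C[C:1]#[CH:7]>>C[N:2]1[CH2:6][CH:7]=[C:1](C)[C@H:8]1c1ccc(F)cc1` and the chloro member runs `C/[N+:2]([CH2-:6])=[CH:8]\c1ccc(F)cc1.Cl[C:1]#[CH:7]>>C[N:2]1[CH2:6][CH:7]=[C:1](Cl)[C@H:8]1c1ccc(F)cc1`. Two bonds form, C8-C1 and C6-C7, and they close a five-membered ring with N2 in it. The changed group therefore sits right on a reacting atom, C1, while C7 keeps its hydrogen.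

From the structures one would expect the ylide to feed electrons from its filled orbital into the empty orbital of the alkyne. The forecaster reasoned that whatever lowers that empty orbital should speed the addition. It reasoned that the chloro group would pull electron density out of the triple bond and lower that orbital. The methyl group was expected to do the opposite. The forecaster expected the chloro member to have the lower barrier, and it guessed a size for the gap.

Unless something else is named, an energy here is an electronic energy at ωB97M-V/def2-TZVP on geometries from B3LYP-D3(BJ)/def2-SVP in the gas phase and a barrier is counted from the separated molecules. The blind forecast that the chloro member would have the lower barrier holds: the barrier in electronic energy above the separated molecules at ωB97M-V/def2-TZVP//B3LYP-D3(BJ)/def2-SVP in the gas phase for the chloro member, -1.7 kcal/mol, is lower than that for the methyl member, 0.5 kcal/mol. Now the size of the gap. The blind forecast of 3.0 kcal/mol for the gap by which the chloro member would lie below the other, both barriers taken in electronic energy above the separated molecules at ωB97M-V/def2-TZVP//B3LYP-D3(BJ)/def2-SVP in the gas phase, came out 0.8 kcal/mol too large, which counts as a hit. The barrier in electronic energy above the separated molecules at ωB97M-V/def2-TZVP//B3LYP-D3(BJ)/def2-SVP in the gas phase of the methyl member lies 2.2 kcal/mol above that of the chloro member.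

What do the two transition states look like? Bond orders are Wiberg bond orders in the IAO basis and charges are IAO charges, at B3LYP-D3(BJ)/def2-SVP. The transition state is early in both members. The group sits on C1, and the new bond at that carbon is C8-C1. The two members are about the same in the C8-C1 distance, the charge on C8 and the charge on C7, all at the transition state. On C1 itself, the carbon that carries the group, the charge on C1 at the transition state of the methyl member, -0.06 e, is more positive than that at the transition state of the chloro member, -0.14 e.

Now the second new bond, C6-C7, between the methylene end of the ylide and the hydrogen end of the alkyne. C7 is the direct neighbour of C1, one atom away from the group. C6-C7 at the transition state of the chloro member, 2.57 Å, is longer than that bond at the transition state of the methyl member, 2.39 Å. Within the methyl member, C6-C7 at the transition state of the methyl member, 2.39 Å, is shorter than C8-C1, 2.56 Å. Within the chloro member, C8-C1 at the transition state of the chloro member, 2.58 Å, and C6-C7, 2.57 Å, are about the same, and at the transition state of the chloro member, C6-C7 and C8-C1 are about equally far along.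

The step ends at the ring products, `C[C:1]1=[CH:7][CH2:6][N:2](C)[C@@H:8]1c1ccc(F)cc1` for the methyl member and `C[N:2]1[CH2:6][CH:7]=[C:1](Cl)[C@H:8]1c1ccc(F)cc1` for the chloro member, each with its group still on C1. The reaction energy in electronic energy between the separate, relaxed molecules of the two sides at ωB97M-V/def2-TZVP//B3LYP-D3(BJ)/def2-SVP in the gas phase for the chloro member, -97.6 kcal/mol, is lower than that for the methyl member, -89.3 kcal/mol.

Does the C6-C7 distance at the transition state go along with the barrier here?

In this pair the lower barrier in electronic energy above the separated molecules at ωB97M-V/def2-TZVP//B3LYP-D3(BJ)/def2-SVP in the gas phase goes with the longer C6-C7 distance at the transition state.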